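Trust nothing but the drawing: `CC(C)/[CH:3]=[S+:2]/[O-:1].COC(OC)[C:7]#[CH:6]>>COC(OC)[C:7]1=[CH:6][C@H:3](C(C)C)[S:2][O:1]1`. Two bonds have to be made, C3-C6 and O1-C7. The step drawn here, read from left to right, is a 1,3-dipolar cycloaddition of a sulfine (a thiocarbonyl oxide) to an alkyne. Now read the left side with suspicion. C3 carries the isopropyl group and one hydrogen, and it is doubly bonded to S2. S2 bears the formal plus charge; O1, singly bonded to S2, bears the formal minus charge. In the alkyne, C6 is the terminal carbon with its hydrogen, and C7 carries the carbon with the two methoxy groups. Each end of the three-atom chain O1, S2, C3 meets one end of the triple bond. On the right side O1, S2, C3, C6 and C7 stand in a ring of five atoms. In that ring C6 sits between C3 and C7, and O1 between S2 and C7. C3-S2 drops to a single bond. C6-C7 is a triple bond on the left and a double bond on the right. S2-O1 is drawn single on both sides. The isopropyl group stays on C3, and the two methoxy groups stay on their carbon outside the ring. A drawing stops at connections. Terms first: what follows is electronic energy at B3LYP-D3(BJ)/def2-SVP in the gas phase wherever nothing else is named, with each barrier counted from the complex of the two partners. For the bonds, charges are IAO charges and bond orders are Wiberg bond orders in the IAO basis.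

How far apart do C3 and C6 stand, and O1 and C7, at the opening point? 3% into the stretch of the path in which the bonds change, the electronic energy at B3LYP-D3(BJ)/def2-SVP in the gas phase stands at 11.6 kcal/mol above the complex of the two partners; C3-C6 is 2.61 Å long (bond order 0.06), O1-C7 is 2.59 Å long (0.06). Where does the transition state lie? The transition state lies at 38% of the stretch of the path in which the bonds change. How high does it stand above the complex? The climb comes out as a barrier of 18.7 kcal/mol in electronic energy above the complex of the two partners at B3LYP-D3(BJ)/def2-SVP in the gas phase. Beside it stands a barrier of 25.4 kcal/mol in electronic energy above the complex of the two partners at ωB97M-V/def2-TZVP//B3LYP-D3(BJ)/def2-SVP in the gas phase. Is this transition state early or late? Judged by how far the bond changes have come, the transition state is early. Along the path the bonds change in one stage.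

Look again at C3-C6 and O1-C7: how long are they now, and what bond orders do they carry? 50% into the stretch of the path in which the bonds change, the electronic energy at B3LYP-D3(BJ)/def2-SVP in the gas phase stands at 16.4 kcal/mol above the complex of the two partners; C3-C6 is 2.04 Å long (bond order 0.55), O1-C7 is 2.10 Å long (0.41). Still, the point at 50% of that stretch is not the path's end: its energy stands 78.4 kcal/mol above the minimum at the product end of the path. The calculation gives a reaction energy of -62.0 kcal/mol in electronic energy between the minima at the two ends of the path at B3LYP-D3(BJ)/def2-SVP in the gas phase. Oxidised sulfur needs a larger basis than def2-SVP. This step's reaction energy is better taken from ωB97M-V/def2-TZVP, which on the same geometries gives -52.0 kcal/mol.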